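`CC(=O)c1ccc(-[n:7]2[n:9][c:5](C)[o:3][c:2]2=O)cc1>>CC(=O)c1ccc([N-:7][N+:9]#[C:5]C)cc1.O=[C:2]=[O:3]`

`C[c:5]1[n:9][n:7](-c2ccc(Cl)cc2)[c:2](=O)[o:3]1>>C[C:5]#[N+:9][N-:7]c1ccc(Cl)cc1.O=[C:2]=[O:3]`

One class holds both reactions shown: taken from left to right as drawn, either one is a loss of carbon dioxide from a 1,3,4-oxadiazol-2(3H)-one to a nitrile imine.

One thing differs between the two drawings: the aryl group on N7, which gives the 4-acetylphenyl member and the 4-chlorophenyl member their names. Inside that group, the para position of the benzene ring carries an acetyl group in one member and a chlorine atom in the other.

Left-hand side, either member: one neutral molecule built around a five-membered ring. Its ring atoms run N7, N9, C5, O3, C2, and C2 also bears a carbonyl oxygen outside the ring. Right-hand side, either member: two molecules. One is carbon dioxide, made up of C2, O3 and that carbonyl oxygen. The other is the nitrile imine, an open chain of C5, N9 and N7, with a formal positive charge on N9 and a formal negative charge on N7.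

The bond changes are the same for both reactions. Gone on the right: C5-O3 breaks, and N7-C2 breaks. New on the right: C5-N9 is a triple bond where the left has a double bond, and C2-O3 is a double bond where the left has a single bond.

Now the place of the changed group. On both sides the aryl group is bonded to N7, an atom whose bonds change. The acetyl group or chlorine atom stands further off, at the far end of the benzene ring from N7.

A difference of 1.0 kcal/mol or less is too close to call; above that, the lower reaction energy is the more negative or less positive one; both reaction energies are defined alike: the difference between the separate, relaxed molecules of the two sides, with the left-hand side subtracted; reactants and products keep the structures optimised at B3LYP-D3(BJ)/def2-SVP, at whichever level their energy is computed; neither the kind of energy nor the medium changes: each number is an electronic reaction energy in the gas phase.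

At M06-2X/def2-TZVP the reaction energy of the 4-acetylphenyl member is 44.7 kcal/mol and that of the 4-chlorophenyl member 46.0 kcal/mol; the two differ by 1.3 kcal/mol, with the 4-acetylphenyl member the lower.

The 4-acetylphenyl member's reaction energy at ωB97M-V/def2-TZVP amounts to 47.9 kcal/mol, the 4-chlorophenyl member's to 48.9 kcal/mol: a difference of 1.0 kcal/mol, too close to call.

The difference, the 4-chlorophenyl member's reaction energy less the 4-acetylphenyl member's, is what a formal exchange would cost or give: the 4-chlorophenyl member's reaction forwards together with the 4-acetylphenyl member's backwards.

On going from M06-2X/def2-TZVP to ωB97M-V/def2-TZVP the reaction energy of the 4-acetylphenyl member shifts by +3.2 kcal/mol, the one of the 4-chlorophenyl member by +2.9 kcal/mol; with its sign, the difference is +1.3 kcal/mol before and +1.0 kcal/mol after the change, 0.3 kcal/mol apart.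

Within the class (86 counted pairs from 41 reactions), the median shift of a reaction energy is 2.9 kcal/mol in size, the median change of a difference 0.2 kcal/mol; eight in ten differences change by 0.9 kcal/mol or less; a lower member can be named at M06-2X/def2-TZVP in 59 pairs: at ωB97M-V/def2-TZVP the same member is lower in 55, the other in none, and the call is too close in 4; this pair is part of that count.

On a further pair from this class, the difference at M06-2X/def2-TZVP is kept as the estimate at ωB97M-V/def2-TZVP, with 0.9 kcal/mol either way covering eight cases out of ten; the ranking is kept in 55 of 59 ranked pairs; for a single reaction energy the median shift is 2.9 kcal/mol, two times the difference's 0.2 kcal/mol or more; the accuracy of either level is not what these counts test.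

For this pair the rule is off by 0.3 kcal/mol, a miss within the 0.9 kcal/mol that covers eight pairs in ten; at M06-2X/def2-TZVP the lower reaction energy belongs to the 4-acetylphenyl member; at ωB97M-V/def2-TZVP the call is too close.

How often such an estimate holds was counted on some computed cases of the class; for further cases it may hold less often.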